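What sits at the reacting atoms of `CC(=O)[CH:7]=[N+:3]=[N-:6].CC[C:1](C)=[CH2:2]>>CC[C@@:1]1(C)[N:6]=[N:3][C@@H:7](C(C)=O)[CH2:2]1`? In `CC(=O)[CH:7]=[N+:3]=[N-:6]`, C7 bears one hydrogen and an acetyl group and is bonded to N3, which is bonded to the terminal nitrogen N6. N3 carries a formal positive charge and N6 a formal negative charge. In `[CH2:2]=[C:1](C)CC`, C1 bears a methyl group and an ethyl group, and C2 is a methylene end, joined to C1 by a double bond.

As drawn, from left to right, this step is a 1,3-dipolar cycloaddition of a diazo compound to an alkene.

Which bonds are new in the product `CC[C@:1]1(C)[CH2:2][C@H:7](C(C)=O)[N:3]=[N:6]1`? Two bonds form, C7-C2 and N6-C1, and they close a ring of five atoms: C1, N6, N3, C7 and C2.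

What becomes of the double bonds of the two molecules? C7-N3 drops to a single bond, and C2-C1 drops to a single bond. N3 and N6 stand doubly bonded in the ring, and neither carries a formal charge.

What is new at the ring carbons? C1 and C7 are stereocentres in the product, each with its configuration drawn.

The geometries come from B3LYP-D3(BJ)/def2-SVP and stay the same at both levels; a reaction energy is the difference between the separate, relaxed molecules of the two sides; all energies are electronic energies in the gas phase. At B3LYP/def2-SVP this step's reaction energy is -21.2 kcal/mol; at B3LYP-D3(BJ)/def2-SVP it is -29.2 kcal/mol; that is a shift of -8.0 kcal/mol. In this class, with 719 steps counted, the shift has a median of -7.8 kcal/mol, eight of ten from -9.7 kcal/mol to -6.3 kcal/mol; this step, one of those counted, lies inside that span. Given a further step of the class, the class's rule gives its reaction energy at B3LYP-D3(BJ)/def2-SVP as the one at B3LYP/def2-SVP less 7.8 kcal/mol, usually to within 1.9 kcal/mol, as far as that span reaches from the median; that margin is on the change of level alone. Worked on this step, -21.2 kcal/mol less 7.8 kcal/mol makes -29.0 kcal/mol, against -29.2 kcal/mol at B3LYP-D3(BJ)/def2-SVP; the difference, 0.2 kcal/mol, is inside the margin.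

How often such an estimate holds was counted on some computed cases of the class; for further cases it may hold less often.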